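`O=[C:1]=[CH:2]Cl.CC(C)[C:3](C)=[C:7]=O`

The question is what this step makes of its two molecules, bond by bond, and where it stands in its class.

The reaction as drawn, with a chlorine and a hydrogen on C2 and with a methyl and an isopropyl group on C3, is `O=[C:1]=[CH:2]Cl.CC(C)[C:3](C)=[C:7]=O>>CC(C)[C@@:3]1(C)[C:1](=O)[C@@H:2](Cl)[C:7]1=O`. As drawn, from left to right, this step is a [2+2] cycloaddition of two ketenes to a cyclobutane-1,3-dione.

In `O=[C:1]=[CH:2]Cl`, C1 is the central carbon of the ketene unit, double-bonded to oxygen and to C2. In `CC(C)[C:3](C)=[C:7]=O`, C7 holds that central place, double-bonded to oxygen and to C3. The product `CC(C)[C@@:3]1(C)[C:1](=O)[C@@H:2](Cl)[C:7]1=O` is a four-membered carbon ring that runs from C1 to C2, on to C7, on to C3 and back to C1. Two new bonds link the two molecules. C2-C7 forms, joining the chlorine-bearing carbon of one ketene to the central carbon of the other. C1-C3 forms, joining the central carbon of the chlorinated ketene to the alkyl-bearing carbon of its partner. C2-C1 drops to a single bond. C3-C7 drops to a single bond. C1 and C7 are the two carbonyl carbons of the dione. C2 and C3 are drawn with a defined configuration.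

Each reaction energy is taken between the separate, relaxed molecules of the two sides; only the level of the energy changes: the geometries are those of B3LYP-D3(BJ)/def2-SVP; electronic energies in the gas phase are used throughout. From B3LYP-D3(BJ)/def2-SVP to B3LYP-D3(BJ)/def2-TZVP this step's reaction energy goes from -35.1 kcal/mol to -27.6 kcal/mol; the shift is +7.5 kcal/mol. Among the 52 steps counted for this class, the same change of level shifts the reaction energy by +6.9 kcal/mol in the median, by +6.0 kcal/mol to +8.0 kcal/mol in eight of ten; this step, one of those counted, lies inside that span. For a further step in this class, the reaction energy at B3LYP-D3(BJ)/def2-TZVP is estimated as the one at B3LYP-D3(BJ)/def2-SVP plus 6.9 kcal/mol; the margin is 1.1 kcal/mol, as far as that span reaches from the median; the margin tells how well the one level can stand in for the other in this class, not how accurate either is. Applied to this step, the rule turns -35.1 kcal/mol into -28.2 kcal/mol (plus 6.9 kcal/mol); at B3LYP-D3(BJ)/def2-TZVP the calculation gives -27.6 kcal/mol; 0.6 kcal/mol apart, inside the margin. On the same geometries the more reliable ωB97M-V/def2-TZVP gives this step a reaction energy of -34.2 kcal/mol.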